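On both sides of the step the metal keeps its aromatic ring ligand and its chelating diamine, with the sulfonyl group on the other nitrogen, and the ketone keeps its fused ring system with the methoxyphenyl group at the end, as the ruthenium hydride and the methyl ketone show here: `COc1ccc(-c2nc3sc(C)nn3c2[C:2](C)=[O:4])cc1.[RuH:6]<-1<-2<-3<-4<-56(<-[c]7(C)[cH]1[c]5(C)[cH]2[c]3([cH]74)C)<-[NH2:1]CC[N]6S(=O)(=O)C>>COc1ccc(-c2nc3sc(C)nn3c2[C@H:2](C)[OH:4])cc1.[Ru:6]1<-2<-3<-4<-5<-6([NH:1]CC[N]1S(=O)(=O)C)<-[cH]1[c]6(C)[cH]2[c]5(C)[cH]4[c]13C`. The structures and energies were computed with the neural network potential OrbMol v2. In the starting complex Ru6 bears mesitylene and a mesylated ethylenediamine. Ru6 also carries the hydride H6, and H1 is among the hydrogens on N1, the amine end of the chelate. The change drawn is a transfer of two hydrogens, one from ruthenium and one from nitrogen, to a carbonyl group. As drawn, C2-H6 and O4-H1 form, and Ru6-H6 and N1-H1 break. C2 is the carbonyl carbon, joined to a methyl group and to the fused ring system, and O4 is its oxygen. In the product form C2 carries that methyl group, that ring system, O4 and the former H6, in the configuration the drawing fixes, while O4 carries the former H1 and Ru6 stays bonded to both nitrogens of the chelate.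

The drawing leaves several matters open. Do the partners part once the hydrogens have moved? The two molecules make up one complex at the start and at the end. How do they lie against each other? In the arrangement computed, the aromatic ring on C2 faces the ring ligand of Ru6. No bond lengths are given for the start and the end, as too few were checked. How far has each hydrogen travelled at the saddle point? At the transition state C2-H6 measures 1.22 Å, while Ru6-H6 is 1.91 Å at the transition state. At the saddle point N1-H1 is 1.18 Å, while O4-H1 is 1.32 Å in the transition structure. O4-C2 is 1.33 Å at the transition state, and Ru6-N1 is 2.08 Å in the transition structure. At the transition state the angle Ru6-H6-C2 comes to 153°, and at the transition state the angle N1-H1-O4 comes to 169°. At the transition state the hydride lies nearer to carbon than to the metal but still bridges both, and the proton is on the move. Do the hydrogens travel in a concerted passage, or does a stop lie between? The path runs through to the alcohol, and it is less sure that no ion pair, with the hydride alone moved, lies on the way behind a saddle point of its own.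

What does the passage cost, and where does it end? OrbMol v2 aims to copy ωB97M-V/def2-TZVPD; a small network trained at this level on similar steps corrected the electronic energies. The electronic energies contain no zero-point energy, while a hydrogen moves in this step. The measure is gas-phase electronic energy, from the first minimum. The passage calls for a climb of 20.7 kcal/mol to the saddle point. Only one starting conformer and arrangement of the partners was followed. The end lies at 0.6 kcal/mol against the start, which counts as level.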